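`C[Si](C)(C)O[CH2:1][C:7](=O)[N:9]=[N+:6]=[N-:3]`

C1-N9 forms, and C1-C7 and N9-N6 break, in the reaction `C[Si](C)(C)O[CH2:1][C:7](=O)[N:9]=[N+:6]=[N-:3]>>C[Si](C)(C)O[CH2:1][N:9]=[C:7]=O.[N:6]#[N:3]`. The reactant `C[Si](C)(C)O[CH2:1][C:7](=O)[N:9]=[N+:6]=[N-:3]` carries a methylene carbon, C1, bonded on one side to the oxygen of the trimethylsilyl ether and on the other to the carbonyl carbon C7. C7 also bears the azide chain, whose atoms run N9, N6, N3. The products are the isocyanate `C[Si](C)(C)O[CH2:1][N:9]=[C:7]=O` and dinitrogen `[N:6]#[N:3]`. Comparing the two sides, C1 ends bonded to N9 in place of C7, while N6 and N3 leave the molecule as a pair. C7-N9 rises to a double bond, and C7 keeps its oxygen, so C7 ends with two double bonds. Between N6 and N3, the drawn double bond becomes the triple bond of dinitrogen. The silicon-oxygen bond and the bond from that oxygen to C1 are the same on both sides as drawn, and they stay out of the account below. One arrow joins reactant and products, and the drawing leaves open what happens between them. To follow the bonds, one measure serves throughout: by bond order is meant the Wiberg bond order in the IAO basis. Three questions stand open. Does the path stop at an intermediate on the way? Where does the transition state lie? Do C1-N9, C1-C7 and N9-N6 change together or one after the other? The energies along the path need a common footing: barriers are counted from the minimum at the reactant end of the path; unless something else is named they are given in electronic energy, in the gas phase, at B3LYP-D3(BJ)/def2-SVP. There are three distances to watch in the molecule: the one between C1 and N9, both bonded to C7 in the reactant, and the two bonds that have to break. 1% into the stretch of the path in which the bonds change, the electronic energy at B3LYP-D3(BJ)/def2-SVP in the gas phase stands at 15.0 kcal/mol above the minimum at the reactant end of the path; C1-N9 is 2.40 Å long (bond order 0.02), C1-C7 is 1.55 Å long (0.92), N9-N6 is 1.40 Å long (1.24). How high is the pass on the way to the products? The calculation finds a barrier in electronic energy above the minimum at the reactant end of the path at B3LYP-D3(BJ)/def2-SVP in the gas phase that comes to 33.6 kcal/mol. Right beside it stands a barrier in electronic energy above the minimum at the reactant end of the path at ωB97M-V/def2-TZVP//B3LYP-D3(BJ)/def2-SVP in the gas phase that comes to 27.6 kcal/mol. The place of this saddle point on the path comes next. The transition state lies at 20% of the stretch of the path in which the bonds change, and judged by how far the bond changes have come, the transition state is early. The same three distances are then the ones to read again, with the eye on N9-N6 and on the contact between C1 and N9. 26% into the stretch of the path in which the bonds change, the electronic energy at B3LYP-D3(BJ)/def2-SVP in the gas phase stands at 32.4 kcal/mol above the minimum at the reactant end of the path; C1-N9 is 2.20 Å long (bond order 0.17), C1-C7 is 1.66 Å long (0.67), N9-N6 is 1.84 Å long (0.37). As for an intermediate, the path runs in one stage. The sequence of the bonds is best read through N9-N6, the bond that both comparisons share. Along the path C1-N9 lags behind N9-N6, and along the path N9-N6 changes before C1-C7.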